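`CC[B:9](CC)[CH2:1]/[CH:8]=[CH:4]/C#N`

Two ethyl groups sit on boron B9, and the third carbon on it is the methylene end C1. C1 is bonded to C8, C8 is doubly bonded to C4, and C4 bears the cyano group. The whole step as drawn is `CC[B:9](CC)[CH2:1]/[CH:8]=[CH:4]/C#N>>CC[B:9](CC)[C@@H:4](C#N)[CH:8]=[CH2:1]`.

Read from the two sides, B9-C4 forms and B9-C1 breaks, while C1-C8 rises to a double bond and C8-C4 drops to a single bond. The step drawn here, read from left to right, is a 1,3-borotropic shift of an allylboron compound.

What should such a step look like? From these structures the forecaster pictured a compact bridged transition state with boron roughly equidistant from C1 and C4. The forecaster reasoned that the making of B9-C4 and the breaking of B9-C1 would be coupled through the one delocalized allyl unit. It expected the two bonds to change together and the path to run in one stage. The forecaster argued that conjugation of the cyano group with C8-C4 would stabilize the reactant, so the product should lie somewhat above it. It reasoned that this would push the transition state only slightly toward the product side, and that the bridged geometry would keep it central. It expected the loss of that conjugation to raise the barrier.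

Now the path itself. Here the level is B3LYP-D3(BJ)/def2-SVP in the gas phase, energies are told in electronic energy and a barrier is measured from the minimum at the reactant end of the path, save where something else is named. By bond order is meant the Wiberg bond order in the IAO basis. On the climb, the atoms to watch are B9, C4 and C1: once 25% of the stretch of the path in which the bonds change lies behind, the electronic energy at B3LYP-D3(BJ)/def2-SVP in the gas phase has come to 8.4 kcal/mol above the minimum at the reactant end of the path; B9-C4 measures 2.53 Å (bond order 0.14), B9-C1 measures 1.62 Å (0.88).

Where does the transition state lie? The transition state lies at 60% of the stretch of the path in which the bonds change. The bonds to read there are B9-C4 and B9-C1: once 60% of the stretch of the path in which the bonds change lies behind, the electronic energy at B3LYP-D3(BJ)/def2-SVP in the gas phase has come to 14.7 kcal/mol above the minimum at the reactant end of the path; B9-C4 measures 1.87 Å (bond order 0.52), B9-C1 measures 1.82 Å (0.57).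

How high is the climb? The calculation gives an 11.8 kcal/mol barrier at ωB97M-V/def2-TZVP//B3LYP-D3(BJ)/def2-SVP in the gas phase, in electronic energy, above the minimum at the reactant end of the path. Beside it stands a 14.7 kcal/mol barrier at B3LYP-D3(BJ)/def2-SVP in the gas phase, in electronic energy, above the minimum at the reactant end of the path. The blind forecast of 16.0 kcal/mol for the barrier in electronic energy above the minimum at the reactant end of the path at B3LYP-D3(BJ)/def2-SVP in the gas phase lies 1.3 kcal/mol over the calculated value and counts as a hit.

How far have B9-C4 and B9-C1 come at the transition state? The blind forecast that the transition state would be central holds: at the transition state the two forming and breaking bonds stand, on average, at 49% of their change in bond order; under 40% counts as early and over 60% as late, so it is central; the per cent of the stretch measures something else, the place on the way. At the transition state, B9-C1 is less advanced than B9-C4.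

Do B9-C4 and B9-C1 change together or one after the other? The blind forecast that the two bonds would change together along the path has the numbers leaning against it: they put B9-C4 ahead of B9-C1, though not by enough on every measure for a firm call. Bond by bond, B9-C4 reaches half of its change at 57% of the stretch of the path in which the bonds change, and B9-C1 reaches half of its change at 65% of that stretch.

And the shape of the whole path? The blind forecast that the path would run in one stage holds: along the path the bonds change in one stage.

The path goes on beyond the point at 60% of the stretch of the path in which the bonds change: the energy there is still 11.6 kcal/mol above the minimum at the product end of the path. Next comes a reaction energy of 3.1 kcal/mol at B3LYP-D3(BJ)/def2-SVP in the gas phase, in electronic energy, between the minima at the two ends of the path.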